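What the forecaster could see in this case was the reaction as drawn, with the bonds that change marked: `CC(=O)O[CH2:9][C:4]1([Se@@:6](C)=[O:2])CCCC1>>CC(=O)O[CH:9]=[C:4]1CCCC1.C[Se:6][OH:2]`. What it could not see was any computed number, whether an energy, a distance or a charge. The step drawn here, read from left to right, is a selenoxide syn elimination.

On the left side of the drawing, Se6 carries a methyl group and is doubly bonded to O2. Se6 is also bonded to C4, a carbon of the five-membered ring, and C4 holds C9 outside that ring. C9 carries the ester oxygen, H9 and a second hydrogen. On the right side, C9 and C4 are doubly bonded and the ring is intact, while the selenium fragment keeps its methyl group and holds O2, with the former H9 now on O2. Thus H9-O2 forms, H9-C9 breaks and C4-Se6 breaks, while C9-C4 rises to a double bond and Se6-O2 drops to a single bond.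

From the structures alone the forecaster reasoned that an intramolecular cyclic step should pay a small entropic price. It reasoned that the weak carbon-selenium bond at the substituted carbon C4 should ease the climb. It argued that the ester oxygen should make H9 somewhat acidic and that conjugation should help the enol ester that forms. It thought the strongly polarized selenium-oxygen unit should make O2 a good internal base. H9 should then stand roughly midway between C9 and O2, slightly closer to O2. It guessed a figure for the barrier and a length for each of the two bonds to H9. The forecaster expected the transition state to be central overall.

What, then, does the calculation give? To set the terms, unless the sentence names something else, read every energy as free energy (harmonic, 1 M) at ωB97M-V/def2-TZVP on geometries from B3LYP-D3(BJ)/def2-SVP in the gas phase and every barrier as measured from the minimum at the reactant end of the path. The path has a single stage. How high is the climb along it? The climb comes out as a 23.7 kcal/mol barrier at ωB97M-V/def2-TZVP//B3LYP-D3(BJ)/def2-SVP in the gas phase, in free energy (harmonic, 1 M), above the minimum at the reactant end of the path. The blind forecast of 19.0 kcal/mol for the barrier in free energy (harmonic, 1 M) above the minimum at the reactant end of the path at ωB97M-V/def2-TZVP//B3LYP-D3(BJ)/def2-SVP in the gas phase turned out 4.7 kcal/mol too low. Over the whole step, the calculation arrives at a reaction energy of -12.4 kcal/mol at ωB97M-V/def2-TZVP//B3LYP-D3(BJ)/def2-SVP in the gas phase, in free energy (harmonic, 1 M), between the minima at the two ends of the path.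

Where does H9 stand at the saddle point? On the carbon side, the optimised structures have an H9-C9 distance of 1.10 Å at the reactant end of the path and an H9-C9 distance of 1.30 Å at the transition state. The forecast of 1.32 Å for H9-C9 turned out 0.02 Å too long, which counts as a hit. The oxygen side comes next, with an H9-O2 distance of 0.98 Å at the product end of the path and an H9-O2 distance of 1.30 Å at the transition state. The forecast of 1.28 Å for H9-O2 turned out 0.02 Å too short, which counts as a hit. The remaining drawn cleavage is C4-Se6, with a C4-Se6 distance of 2.05 Å at the reactant end of the path and a C4-Se6 distance of 2.60 Å at the transition state.

The motion across the saddle point appears as a single imaginary frequency of 943i cm-1. H9-O2 makes up 53% of the stretching of the three forming and breaking bonds in the imaginary mode, H9-C9 makes up 46% of the stretching of the three forming and breaking bonds in the imaginary mode, and C4-Se6 makes up 0% of the stretching of the three forming and breaking bonds in the imaginary mode.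

What remains is the electronic picture of the same structure, and charges are IAO charges and bond orders are Wiberg bond orders in the IAO basis, at B3LYP-D3(BJ)/def2-SVP. Selenium pairs up as Se6 with a charge of 1.07 e at the reactant end of the path and Se6 with a charge of 0.70 e at the transition state. On the carbon it is bonded to stand C4 with a charge of -0.11 e at the reactant end of the path and C4 with a charge of 0.03 e at the transition state. The migrating atom shows H9 with a charge of 0.16 e at the reactant end of the path and H9 with a charge of 0.22 e at the transition state.

The new double bond can be read at the saddle point too, in a C9-C4 bond order of 1.26. How far has each of the changing bonds come? H9-O2 has covered 48% of the way to its product bond order, H9-C9 has covered 44% of the way to its product bond order, and C4-Se6 has covered 49% of the way to its product bond order. On average the three forming and breaking bonds stand at 47% of their change in bond order, with a synchronicity of 0.97 at the transition state. The blind forecast that the transition state would be central holds: this is a central transition state.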